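`CCC[C:6](=[C:2]=[O:4])[C:8](C)=[O:7].[CH:9]#[CH:1]>>CCC[c:6]1[c:2](=[O:4])[cH:1][cH:9][o:7][c:8]1C`

`C[C:8](=[O:7])[C:6](c1cccnc1)=[C:2]=[O:4].[CH:9]#[CH:1]>>C[c:8]1[o:7][cH:9][cH:1][c:2](=[O:4])[c:6]1-c1cccnc1`

The two reactions drawn here belong to one class: read from left to right, each is a [4+2] cycloaddition of an alpha-oxoketene with an alkyne to a 4H-pyran-4-one.

One group is all that changes between these two drawings: the substituent on C6 of the ketene. In the propyl member C6 carries a straight three-carbon chain; in the 3-pyridyl member it carries a pyridine ring, joined through a ring carbon. The rest of the ketene is the same in both: C6 is double-bonded to C2, C2 is double-bonded to O4, and C6 also bears an acetyl group whose carbonyl is C8 and O7. That gives a four-atom chain: O7, C8, C6, C2. The partner in both is the simplest alkyne, with C9 triple-bonded to C1 and one hydrogen on each carbon. Two bonds form: O7-C9 closes one end of the chain onto the alkyne and C2-C1 closes the other, and no bond is drawn as breaking. C6 gains no new bond itself; the varied group sits next to C2, an atom that does, and on the four-atom chain. Each product is a six-membered ring of O7, C9, C1, C2, C6 and C8, with O4 as the carbonyl oxygen on C2, the methyl on C8, hydrogens on C9 and C1, and the propyl chain or the pyridine ring still on C6.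

Gaps of 1.0 kcal/mol or less are left uncalled; both kinds of energy rest on the geometries computed at B3LYP-D3(BJ)/def2-SVP, and the harmonic frequencies are computed there too; the level and the medium stay the same throughout: B3LYP-D3(BJ)/def2-SVP, in the gas phase; a barrier means, for both members, the height above the separated molecules; 298.15 K and 1 atm, ideal gas, are the conditions of the free energies; at the saddle point the two molecules move as one: of two molecules' translation and rotation only one molecule's is left, and the free energy counts that loss where the electronic energy does not. The propyl member's barrier stands at 18.2 kcal/mol and the 3-pyridyl member's at 17.2 kcal/mol in electronic energy: the two lie 1.0 kcal/mol apart, too close to call. In free energy the barrier is 30.9 kcal/mol for the propyl member and 28.5 kcal/mol for the 3-pyridyl member; the gap is 2.4 kcal/mol, and the lower barrier is the 3-pyridyl member's. The propyl member's barrier moves by +12.7 kcal/mol from electronic energy to free energy, the 3-pyridyl member's by +11.3 kcal/mol; the 3-pyridyl member's barrier less the propyl member's makes a gap of -1.0 kcal/mol before the change and of -2.4 kcal/mol after, a move of 1.4 kcal/mol. Over 301 counted pairs, made of 218 reactions of this class, barriers move by 12.7 kcal/mol in the median, gaps by 0.5 kcal/mol, each taken without its sign; in eight of ten pairs the gap moves by 0.8 kcal/mol at most; among the 196 pairs with a called gap in electronic energy the order is the same in free energy for 170, the other way round for none and too close to call for 26; this pair is one of those counted. For a further pair of this class, the gap in electronic energy stands for the gap in free energy, give or take 0.8 kcal/mol in eight cases of ten; the barriers themselves move at least twice as far: 12.7 kcal/mol in the median against 0.5 kcal/mol; what is counted is what the change of the kind of energy does to a pair's gap, not the error of the harmonic treatment. Here the gap moves by 1.4 kcal/mol, which is beyond the allowance of 0.8 kcal/mol; too close to call in electronic energy, the pair's order is called in free energy: the 3-pyridyl member has the lower barrier.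

How often such an estimate holds was counted on some computed cases of the class; for further cases it may hold less often.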